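Begin with what the forecaster could see, and what it could not. It had the two structures in front of it, the list of bonds that change, the level and the medium, and not one number from the calculation. You have the same starting point. Look at the reactant: `C/[C:8](=[CH:2]/[C:3](=[O:4])CC#N)[O:5][Si:7](C)(C)C`. A trimethylsilyl group sits on O5, and O5 is attached to C8. C8 carries a methyl group and is double-bonded to C2. C2 is joined to C3, the carbonyl carbon, which bears O4 and a cyanomethyl group. And the product? It is `C[C:8](=[O:5])/[CH:2]=[C:3](/CC#N)[O:4][Si:7](C)(C)C`, the same chain with the silyl group now on O4. Reading across the two drawings, O4-Si7 forms and O5-Si7 breaks. C3-C2 rises to a double bond, and so does C8-O5, while O4-C3 and C2-C8 each drop to a single bond. One bond forms and one breaks, and the silicon travels from one oxygen to the other.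

What should such a shift look like? The forecaster reasoned that O4 would attack the silicon while the bond to O5 lengthened. The forecaster pictured Si7 with both oxygens in the apical positions and the three methyl groups equatorial. The forecaster expected both silicon-oxygen distances to lie beyond a normal single bond and short of dissociation. The forming bond was expected to be marginally the longer one. The forecaster reasoned that the methyl group on C8 and the cyanomethyl group on C3 would leave the two ends close in energy, so the transition state should be central. The forecaster judged that making and breaking at silicon should go together, and that the conjugated chain should simply shift its double bonds. From this the forecaster inferred one figure for the barrier.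

Now turn to the calculation, and take the breaking bond. The path starts with O5-Si7 at 1.72 Å at the reactant end of the path and arrives at O5-Si7 at 1.95 Å at the transition state. The forecast of 1.97 Å for O5-Si7 came out 0.02 Å too long, which counts as a hit. What about the forming bond? Come at it from the other end of the path, with O4-Si7 at 1.73 Å at the product end of the path, and then look at the saddle point, with O4-Si7 at 1.96 Å at the transition state. The forecast of 2.02 Å for O4-Si7 came out 0.06 Å too long, which counts as a hit. Set side by side, O4-Si7 at the transition state, 1.96 Å, and O5-Si7, 1.95 Å, are about the same.

What motion takes the silicon across? The optimised saddle point has a single imaginary frequency of 114i cm-1. How is that stretching shared out? O4-Si7 makes up 52% of the stretching of the two forming and breaking bonds in the imaginary mode, and O5-Si7 makes up 48% of the stretching of the two forming and breaking bonds in the imaginary mode.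

Next, look at the electrons: charges are IAO charges and bond orders are Wiberg bond orders in the IAO basis, at B3LYP-D3(BJ)/def2-SVP. Around the silicon you find O4-Si7 with a bond order of 0.43 at the transition state and O5-Si7 with a bond order of 0.44. Along the carbon chain there is C3-C2 with a bond order of 1.38 and C2-C8 with a bond order of 1.32. The two carbon-oxygen bonds show C8-O5 with a bond order of 1.43 and O4-C3 with a bond order of 1.41. For the charges, compare each atom at both points. The oxygen that starts with the silicon has -0.53 e on O5 at the reactant end of the path, beside -0.46 e on O5 at the transition state. Its partner has -0.46 e on O4 at the reactant end of the path, beside -0.47 e on O4 at the transition state. The silicon itself has 1.29 e on Si7 at the reactant end of the path, beside 1.25 e on Si7 at the transition state.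

How far have the two bonds come at the saddle point? O4-Si7 has covered 61% of the way to its product bond order, and O5-Si7 has covered 38% of the way to its product bond order. The two forming and breaking bonds have made 50% of their change in bond order on average. The blind forecast that the transition state would be central holds: the transition state is central.

Now for the energy: unless something else is named, an energy here is an electronic energy at ωB97M-V/def2-TZVP on geometries from B3LYP-D3(BJ)/def2-SVP in the gas phase, and a barrier is counted from the minimum at the reactant end of the path. Surroundings come first. Going from the gas phase to a conductor-like polarizable continuum model of acetonitrile at B3LYP-D3(BJ)/def2-SVP, in electronic energy, raises the barrier, counted from the reactant at its lowest located minimum, by 1.7 kcal/mol. Next, going from the gas phase to the SMD (solvation model based on density) continuum model of acetonitrile at B3LYP-D3(BJ)/def2-SVP, in electronic energy, raises the barrier, counted from the reactant at its lowest located minimum, by 1.3 kcal/mol. For the other medium, going from the gas phase to a conductor-like polarizable continuum model of toluene at B3LYP-D3(BJ)/def2-SVP, in electronic energy, moves the barrier, counted from the reactant at its lowest located minimum, by 0.9 kcal/mol, which counts as about the same. With its second model, going from the gas phase to the SMD (solvation model based on density) continuum model of toluene at B3LYP-D3(BJ)/def2-SVP, in electronic energy, moves the barrier, counted from the reactant at its lowest located minimum, by 0.7 kcal/mol, which counts as about the same.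

And the climb itself, for the isolated molecule? The barrier in electronic energy above the minimum at the reactant end of the path in the gas phase, always with the saddle point and the minima on both sides as optimised at B3LYP-D3(BJ)/def2-SVP, comes to 11.0 kcal/mol at B3LYP-D3(BJ)/def2-SVP, 12.6 kcal/mol at B3LYP-D3(BJ)/def2-TZVP, 12.5 kcal/mol at M06-2X/6-311+G(d,p), 10.6 kcal/mol at M06-2X/6-31G(d) and 10.7 kcal/mol at ωB97M-V/def2-TZVP. The blind forecast of 17.0 kcal/mol for the barrier in electronic energy above the minimum at the reactant end of the path at ωB97M-V/def2-TZVP//B3LYP-D3(BJ)/def2-SVP in the gas phase came out 6.3 kcal/mol too high.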